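Which bonds have to be made and broken in `CC(C)(c1ccccc1)[C:5]#[CH:1].C[S:9][OH:4]>>CC(C)(c1ccccc1)[C:5](=[CH2:1])[S@@:9](C)=[O:4]`? C1-H4 and C5-S9 form, and O4-H4 breaks. Hydrogen H4 moves from O4 to C1 while S9 attaches to C5. C1-C5, a triple bond on the left, is drawn double on the right, and O4-S9 goes from single to double.

The step drawn here, read from left to right, is a syn addition of a sulfenic acid to an alkyne over five centres, giving the vinyl sulfoxide.

The saddle point and the minima on both sides were optimised at B3LYP-D3(BJ)/def2-SVP, and each further level named below is a single point on those geometries. How high is the barrier at each level, and what does the reaction energy come to?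

The level is B3LYP-D3(BJ)/def2-SVP in the gas phase, the energies are given in electronic energy and a barrier is counted from the separated molecules, unless something else is named.

What does the level of the geometries give? The calculation arrives at a 3.5 kcal/mol barrier in electronic energy above the separated molecules at B3LYP-D3(BJ)/def2-SVP in the gas phase. Alongside it stands a -27.4 kcal/mol reaction energy in electronic energy between the separate, relaxed molecules of the two sides at B3LYP-D3(BJ)/def2-SVP in the gas phase.

Which barrier appears when the dispersion term is dropped from that level? The step then has a 14.1 kcal/mol barrier in electronic energy above the separated molecules at B3LYP/def2-SVP//B3LYP-D3(BJ)/def2-SVP in the gas phase. Next to it comes a -16.3 kcal/mol reaction energy in electronic energy between the separate, relaxed molecules of the two sides at B3LYP/def2-SVP//B3LYP-D3(BJ)/def2-SVP in the gas phase. And what does the dispersion term itself do to the barrier? At B3LYP-D3(BJ)/def2-SVP, in electronic energy, the D3(BJ) dispersion term lowers the barrier, counted from the separated molecules, by 10.6 kcal/mol.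

A second basis set enters at B3LYP-D3(BJ)/def2-TZVP. What does this level give for the step? Here the saddle point comes out with a 6.0 kcal/mol barrier in electronic energy above the separated molecules at B3LYP-D3(BJ)/def2-TZVP//B3LYP-D3(BJ)/def2-SVP in the gas phase. The two sides of the step are set apart by a -32.2 kcal/mol reaction energy in electronic energy between the separate, relaxed molecules of the two sides at B3LYP-D3(BJ)/def2-TZVP//B3LYP-D3(BJ)/def2-SVP in the gas phase. How large is the shift? With B3LYP-D3(BJ)/def2-SVP as the reference, B3LYP-D3(BJ)/def2-TZVP//B3LYP-D3(BJ)/def2-SVP gives a barrier, counted from the separated molecules, that is 2.5 kcal/mol higher, in electronic energy in the gas phase.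

Two levels remain, ωB97X-D/def2-SVP and ωB97X-D/6-311+G(d,p). What does the first of them give? The step now carries an 8.6 kcal/mol barrier in electronic energy above the separated molecules at ωB97X-D/def2-SVP//B3LYP-D3(BJ)/def2-SVP in the gas phase. Beside it stands a -26.0 kcal/mol reaction energy in electronic energy between the separate, relaxed molecules of the two sides at ωB97X-D/def2-SVP//B3LYP-D3(BJ)/def2-SVP in the gas phase. The shift can be stated directly: with B3LYP-D3(BJ)/def2-SVP as the reference, ωB97X-D/def2-SVP//B3LYP-D3(BJ)/def2-SVP gives a barrier, counted from the separated molecules, that is 5.1 kcal/mol higher, in electronic energy in the gas phase.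

And the remaining level? Its calculation yields a 12.1 kcal/mol barrier in electronic energy above the separated molecules at ωB97X-D/6-311+G(d,p)//B3LYP-D3(BJ)/def2-SVP in the gas phase. For the two sides there is a -24.5 kcal/mol reaction energy in electronic energy between the separate, relaxed molecules of the two sides at ωB97X-D/6-311+G(d,p)//B3LYP-D3(BJ)/def2-SVP in the gas phase. The shift of this barrier closes the series: with B3LYP-D3(BJ)/def2-SVP as the reference, ωB97X-D/6-311+G(d,p)//B3LYP-D3(BJ)/def2-SVP gives a barrier, counted from the separated molecules, that is 8.6 kcal/mol higher, in electronic energy in the gas phase.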